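In `FC(F)(F)[C:9]#[CH:1].C[B:8](C)[Cl:6]>>C[B:8](C)/[CH:1]=[C:9](/C(F)(F)F)[Cl:6]`, the bonds to be made are C1-B8 and C9-Cl6, and the bond to be broken is B8-Cl6. The step drawn here, read from left to right, is a haloboration of an alkyne, boron and the halogen adding to one side over four centres.

The left side holds two molecules. One is a terminal alkyne, `FC(F)(F)[C:9]#[CH:1]`, whose end carbon C1 carries a hydrogen atom and whose inner carbon C9 carries a trifluoromethyl group. The other is chlorodimethylborane, `C[B:8](C)[Cl:6]`, in which B8 bears two methyl groups and Cl6. The right side holds one molecule, the alkene `C[B:8](C)/[CH:1]=[C:9](/C(F)(F)F)[Cl:6]`. C1-C9, a triple bond in the alkyne, is a double bond in this product. C1 bears the hydrogen atom and B8 at one end of that double bond; C9 bears the trifluoromethyl group and Cl6 at the other. At B8, a bond to carbon stands where the bond to Cl6 stood in the reactant. The double bond is drawn with a defined geometry: B8 and Cl6 stand cis across it, and B8 and the trifluoromethyl group stand trans. Neither side carries a formal charge.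

In this class two molecules become one; the level is B3LYP-D3(BJ)/def2-SVP in the gas phase, for geometries and harmonic frequencies too; each reaction energy is the difference between the separate, relaxed molecules of the two sides: what the product side has, less what the reactant side has. This step's reaction energy: -19.6 kcal/mol in electronic energy, -17.4 kcal/mol with zero-point energy; the correction is +2.2 kcal/mol. Joining two molecules into one turns part of their free motion into vibrations; each vibration holds zero-point energy even at absolute zero, and the product side carries more of that energy. Over all 22,029 computed steps in which two molecules become one, whatever their class, none larger than 28 non-hydrogen atoms, +4.5 kcal/mol is the median correction, and from +3.4 kcal/mol to +5.6 kcal/mol lie four in five; for a step whose class is not counted, that gives: electronic reaction energy plus 4.5 kcal/mol, margin 1.1 kcal/mol. That margin comes from the classes counted, most of them cycloadditions, and holds less often outside them. The 62 steps counted for this class have their median correction at +2.7 kcal/mol, and four in five of the corrections lie between +2.4 kcal/mol and +3.1 kcal/mol; this step lies under that range. With the class known, add 2.7 kcal/mol to a further step's electronic reaction energy to get the one with zero-point energy, with a margin of 0.4 kcal/mol, that range's farthest reach from its median; it is the correction's spread that the margin measures: how accurate the reaction energy is at this level is another matter. The coarser rule, worked on this step, gives -15.1 kcal/mol where the calculation has -17.4 kcal/mol: 2.3 kcal/mol apart, outside the coarser rule's margin of 1.1 kcal/mol. By the class's rule the estimate is -19.6 kcal/mol plus 2.7 kcal/mol, or -16.9 kcal/mol: a gap of 0.5 kcal/mol to the computed -17.4 kcal/mol, outside that rule's margin of 0.4 kcal/mol; here the class's rule comes nearer.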